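Start where the forecaster started, with one plain question: which atoms does each molecule bring to the new ring? Here is the step you have in front of you: `C/[CH:4]=[CH:8]\[CH:1]=[O:9].C/[CH:7]=[CH:6]\c1ccco1>>C[C@H:4]1[CH:8]=[CH:1][O:9][C@H:6](c2ccco2)[C@@H:7]1C`. The step drawn here, read from left to right, is a hetero-Diels-Alder reaction of a heterodiene with an alkene. Partner A is `C/[CH:4]=[CH:8]\[CH:1]=[O:9]`, which bears C1, C4, C8 and O9, and partner B is `C/[CH:7]=[CH:6]\c1ccco1`, which bears C6 and C7.

You can read a good deal off the drawing. C4-C7 and O9-C6 form, and the product is a six-membered ring that holds O9. C8-C1 rises to a double bond, while C4-C8, C1-O9 and C7-C6 each drop to a single bond. One methyl group sits on C4, another sits on C7, and the furan ring sits on C6.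

The forecaster reasoned that the aldehyde would serve as the four-atom part through O9, C1, C8 and C4, and that the double bond between C6 and C7 would serve as the two-atom part. What did it make of the two molecules? The forecaster judged C4 to be the electron-poor end of the conjugated system. It reasoned that the furan ring would push electron density into the alkene. Positive character should then collect at C6, where the furan could spread it. C4-C7 should therefore stand near a typical forming carbon-carbon distance at the transition state, and O9-C6 should stay long, more a weak electrostatic contact than a bond. The forecaster thought the methyl groups on C4 and C7 would add to the barrier. It judged that the furan would help only moderately, so the reaction should be less than very facile. The forecaster concluded that one bond advanced and the other only started would place the transition state midway between reactant and product, a central one.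

Now to the calculation, with geometry before energy. The optimised structure has a single imaginary frequency of 510i cm-1. Take C4-C7 now: the calculation pairs a C4-C7 distance of 1.55 Å at the product end of the path with a C4-C7 distance of 1.94 Å at the transition state. The forecast of 2.05 Å for C4-C7 proved 0.11 Å too long, which counts as a hit. Next comes the contact at oxygen. There you find an O9-C6 distance of 1.43 Å at the product end of the path paired with an O9-C6 distance of 2.43 Å at the transition state. The forecast of 2.75 Å for O9-C6 proved 0.32 Å too long.

How high is the climb, then? The level is ωB97M-V/def2-TZVP//B3LYP-D3(BJ)/def2-SVP in the gas phase, the energies are given in electronic energy and a barrier is counted from the complex of the two partners, unless something else is named. Over the whole path you get a reaction energy that comes to -22.4 kcal/mol in electronic energy between the minima at the two ends of the path at ωB97M-V/def2-TZVP//B3LYP-D3(BJ)/def2-SVP in the gas phase. What does reshaping cost each partner? The electronic distortion energy of partner A at B3LYP-D3(BJ)/def2-SVP in the gas phase, 23.0 kcal/mol, is larger than that of partner B, 13.5 kcal/mol. Against that cost stands an electronic interaction energy of -16.7 kcal/mol between the two distorted partners at the transition state at B3LYP-D3(BJ)/def2-SVP in the gas phase. Two barrier figures come next. The first is a 19.7 kcal/mol barrier in electronic energy above the separated molecules at B3LYP-D3(BJ)/def2-SVP in the gas phase. The second is a 32.3 kcal/mol barrier in electronic energy above the complex of the two partners at ωB97M-V/def2-TZVP//B3LYP-D3(BJ)/def2-SVP in the gas phase. The blind forecast of 24.0 kcal/mol for the barrier in electronic energy above the complex of the two partners at ωB97M-V/def2-TZVP//B3LYP-D3(BJ)/def2-SVP in the gas phase proved 8.3 kcal/mol too low.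

Which way does the charge go? Begin with the orbitals of the two partners. The gap from the HOMO of partner B to the LUMO of partner A at B3LYP-D3(BJ)/def2-SVP, 3.8 eV, is smaller than the gap from the HOMO of partner A to the LUMO of partner B at B3LYP-D3(BJ)/def2-SVP, 6.1 eV. The charges are IAO charges and the bond orders are of Wiberg's kind, in the IAO basis, at B3LYP-D3(BJ)/def2-SVP. Partner B has given up 0.21 e of charge at the transition state, and partner A has taken up 0.21 e of charge at the transition state. On the atoms themselves, compare a charge of -0.17 e on C6 at the reactant end of the path with a charge of -0.06 e on C6 at the transition state. At the oxygen you have a charge of -0.40 e on O9 at the reactant end of the path and a charge of -0.46 e on O9 at the transition state.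

How far have the bonds come? The bond order of C4-C7 at the transition state, 0.53, is larger than that of O9-C6, 0.17. Around the ring you find C8-C1 with a bond order of 1.34 at the transition state and C4-C8 with a bond order of 1.31. The remaining two read C1-O9 with a bond order of 1.57 and C7-C6 with a bond order of 1.35. C4-C7 has made 55% of its change in bond order, and O9-C6 has made 19% of its change in bond order. On average the two forming bonds stand at 37% of their change in bond order. What does the motion over the saddle look like? Of the stretching of the two forming bonds in the imaginary mode, C4-C7 makes up 90%. The path has a single stage, with a synchronicity of 0.51 at the transition state. The blind forecast that the transition state would be central does not hold: the saddle point is early.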